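Let us put the step on the board: `Nc1nc(c2C[C@H]([CH:6]=[CH2:3])Cc2n1)N(C)c1ccc(OC)cc1.[C:1](#[N+:7][O-:2])c1ccc(cc1)F>>c1(ccc(cc1)OC)N(c1c2C[C@H]([C@H:6]3[O:2][N:7]=[C:1](c4ccc(cc4)F)[CH2:3]3)Cc2nc(N)n1)C`. Two bonds have to form, C3-C1 and C6-O2, and no bond breaks. C3-C6 becomes single, and C1-N7 is drawn as a triple bond in the reactant and as a double bond in the product. N7-O2 is drawn as a single bond on both sides, and we leave it for the bond orders. The drawing shows a cycloaddition of a nitrile oxide to a terminal alkene.

Now, what sits on the reacting atoms? C3 is a methylene end and carries hydrogens alone beside its bond to C6. C6 carries one hydrogen and is bonded to a ring carbon. That ring has five members and is fused to a pyrimidine, which bears an amino group and a nitrogen with a methyl group and a methoxyphenyl ring. On the other side, C1 carries a fluorophenyl ring with the fluorine para, and N7 stands between C1 and O2, with a formal plus charge on N7 and a formal minus charge on O2. The product holds a new five-membered ring.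

So we have some questions to put to the transition state. How far apart are C3 and C1 there, and C6 and O2? How much bond order do the new bonds carry, and how much remains in the old ones? Which partner gives up electrons? How large is the barrier, and where does the step finish? Behind the energies and structures stands a neural network potential named OrbMol v2. The potential imitates ωB97M-V/def2-TZVPD. A small network trained on related steps at the potential's target DFT level corrected geometries and energies alike.

Take the geometry. The saddle point shows 2.16 Å for C3-C1 and 2.31 Å for C6-O2. Beside these stand C3-C1 measuring 1.50 Å at the product end and C6-O2 measuring 1.45 Å at the path's end.

Now the bonding. GFN2-xTB provided charges and Wiberg bond orders. The two new bonds appear as C3-C1 with a bond order of 0.26 at the transition state and C6-O2 with a bond order of 0.18. Among the bonds present in the reactants we find C3-C6 with a bond order of 1.69, C1-N7 with a bond order of 2.07 and N7-O2 with a bond order of 1.37.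

Which way does charge go between the partners? The substrate has given up electron density at the transition state, and the fluorophenyl nitrile oxide has taken up electron density at the saddle point.

That leaves the energies. Gas-phase electronic energy is meant, counted from the isolated molecules. For the climb to the transition state, the calculation shows a barrier of 10.1 kcal/mol. The computed step as a whole carries an energy of reaction of -53.6 kcal/mol between the separate, relaxed molecules of both sides. The barrier is that of a single initial conformer.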